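How high is the barrier when this isocyanide meets this tetrazine, and how close did a forecast from the bare structures come?

Let us take that in the order a person would meet it. The forecaster saw no calculated number: no energy, no length, no charge. It worked from the structures, the bonds that change, the level, the medium and the question. The drawn reaction is this: `C1CC([N+:9]#[C-:4])C1.Cl[c:6]1[n:8][n:2][c:5](Cl)[n:1][n:3]1>>Cl[C@@:6]12[C:4](=[N:9]C3CCC3)[C@@:5](Cl)([N:2]=[N:8]1)[N:1]=[N:3]2`.

As drawn, from left to right, this step is a [4+1] cycloaddition of an isocyanide to a 1,2,4,5-tetrazine.

Partner A is `[C-:4]#[N+:9]C1CCC1`, which bears C4 and N9, and partner B is `Cl[c:6]1[n:8][n:2][c:5](Cl)[n:1][n:3]1`, which bears N1, N2, N3, C5, C6 and N8.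

Read the drawing slowly. C4 is the terminal carbon of partner A, and it is bound to N9, which carries the four-membered ring. Partner B is a six-membered ring of four nitrogens and two carbons. C5 and C6 stand across the ring from each other, and each bears a chlorine. N8 sits beside N2 on one side of the ring, and N3 sits beside N1 on the other. The new bonds are C4-C5 and C4-C6, and both end at C4, so C4 becomes a one-atom bridge. In the product, C5 and C6 are linked by three bridges: C4, the pair N1 and N3, and the pair N2 and N8. N3-N1 and N2-N8 gain double-bond character, while the four ring bonds from carbon to nitrogen each drop to a single bond. N9 ends doubly bonded to C4.

Now the forecaster's reasoning. It reasoned that C4 would behave like a carbene and add to both ring carbons. The forecaster thought that the two chlorines would make C5 and C6 strongly electrophilic. It expected donation from the lone pair on C4 into the empty pi orbitals of the ring, with back-donation from the ring completing the two bonds. The forecaster argued that bending the ring into a bicyclic frame would have to be paid for in the barrier. The forecaster reasoned that C5 and C6 would be equivalent, so the transition state should be nearly synchronous. It expected one new bond to lead the other, since carbene-like additions should approach on a tilted path. The forecaster judged that the ring would be only partly puckered and that both bonds would stay well short of their final lengths. It concluded that the transition state would be central. The forecaster guessed a figure for the barrier and one for each new bond.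

Now we can open the calculation, and we start with the height of the climb. For everything on energy, energies are given in enthalpy at ωB97M-V/def2-TZVP//B3LYP-D3(BJ)/def2-SVP in the gas phase and a barrier is counted from the separated molecules, unless something else is named. The calculation gives a 14.2 kcal/mol barrier above the separated molecules, in enthalpy at ωB97M-V/def2-TZVP//B3LYP-D3(BJ)/def2-SVP in the gas phase.

The blind forecast of 22.0 kcal/mol for the barrier in enthalpy above the separated molecules at ωB97M-V/def2-TZVP//B3LYP-D3(BJ)/def2-SVP in the gas phase lies 7.8 kcal/mol over the calculated value.

Across the whole step, the computed balance is a -4.9 kcal/mol reaction energy between the separate, relaxed molecules of the two sides, in enthalpy at ωB97M-V/def2-TZVP//B3LYP-D3(BJ)/def2-SVP in the gas phase. As for the course of the path, along the path the bonds change in one stage. The frontier orbitals of the two partners come next: the gap from the HOMO of partner B to the LUMO of partner A at B3LYP-D3(BJ)/def2-SVP, 7.9 eV, is larger than the gap from the HOMO of partner A to the LUMO of partner B at B3LYP-D3(BJ)/def2-SVP, 4.3 eV.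

Let us go to the saddle point itself and take the new bonds one at a time. The optimised structure has a C4-C6 distance of 2.16 Å at the transition state.

The forecast of 2.30 Å for C4-C6 is 0.14 Å longer than the calculated value and counts as a hit.

Across the ring, the structure has a C4-C5 distance of 1.93 Å.

The forecast of 2.05 Å for C4-C5 is 0.12 Å longer than the calculated value and counts as a hit.

The finished bonds come to a C4-C6 distance of 1.58 Å at the product end of the path and a C4-C5 distance of 1.60 Å.

Lengths are one measure, and electron counts are another. Here the bond orders are of Wiberg's kind, in the IAO basis and the charges are IAO charges, at B3LYP-D3(BJ)/def2-SVP. Charge has moved between the partners: partner A has given up 0.27 e of charge at the transition state, and partner B has taken up 0.27 e of charge at the transition state. The new bonds show C4-C6 with a bond order of 0.30 at the transition state and C4-C5 with a bond order of 0.44. Within the ring, the calculation has N3-N1 with a bond order of 1.59 and N2-N8 with a bond order of 1.59. The bonds from the ring carbons to nitrogen show C6-N3 with a bond order of 1.22, C6-N8 with a bond order of 1.22 and N1-C5 with a bond order of 1.17, and the fourth of them shows C5-N2 with a bond order of 1.17. On partner A, the saddle point has C4-N9 with a bond order of 2.51.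

That leaves the question of how far the step has come. C4-C6 stands at 36% of its change in bond order, and C4-C5 stands at 55% of its change in bond order. On average the two forming bonds stand at 46% of their change in bond order, with a synchronicity of 0.80 at the transition state.

The blind forecast that the transition state would be central holds: this is a central transition state.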